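The question is how high the barrier of this step is, and how that number depends on the level of theory. The step is `C[C:7](C)(/[CH:6]=[CH:5]/C(=O)C(F)(F)F)[O:4][C:9](C(F)(F)F)=[NH:2]>>C[C:7](C)=[CH:6][C@H:5](C(=O)C(F)(F)F)[NH:2][C:9](C(F)(F)F)=[O:4]`. As drawn, C7 carries two methyl groups and is bonded to O4, which is bonded to C9. C9 carries a trifluoromethyl group and is doubly bonded to N2. C6 and C5 are joined by a double bond, and C5 carries a trifluoroacetyl group.

Going from left to right, N2-C5 forms and O4-C7 breaks. N2-C9 drops to a single bond, C9-O4 rises to a double bond, C7-C6 rises to a double bond, and C6-C5 drops to a single bond. At the transition state the reacting atoms form a ring of six atoms, in a chair. As drawn, from left to right, this step is a [3,3]-sigmatropic rearrangement of an allylic imidate to an amide (the Overman type).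

The forecaster reasoned that the two methyl groups on C7 would weaken the breaking carbon-oxygen bond. It expected the trisubstituted alkene at C7-C6 to lower the cost of that cleavage. The forecaster mistook C5 for the alkene carbon that the trifluoroacetyl group makes electrophilic, which is in fact the β carbon C6, and so thought that the group would assist the approach of N2. Against this, giving up the conjugation of alkene and ketone should cost energy, and the trifluoromethyl group on C9 should make N2 less nucleophilic. The forecaster judged that the helping effects would outweigh the opposing ones.

For the reaction energy, the forecaster reasoned that the new carbonyl would be much stronger than the lost carbon-nitrogen double bond. The trisubstituted alkene should add further stabilization, and the lost conjugation should take some of that back.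

For the numbers that follow, the level is ωB97M-V/def2-TZVP//B3LYP-D3(BJ)/def2-SVP in the gas phase, the energies are given in electronic energy and a barrier is counted from the reactant at its lowest located minimum, unless something else is named. The calculation finds a barrier that comes to 36.1 kcal/mol above the reactant at its lowest located minimum, in electronic energy at ωB97M-V/def2-TZVP//B3LYP-D3(BJ)/def2-SVP in the gas phase. On the height of the climb, the blind forecast of 25.0 kcal/mol for the barrier in electronic energy above the reactant at its lowest located minimum at ωB97M-V/def2-TZVP//B3LYP-D3(BJ)/def2-SVP in the gas phase lies 11.1 kcal/mol under the calculated value.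

The geometries can stay fixed while the energy method alone is changed. On the geometries optimised at B3LYP-D3(BJ)/def2-SVP, the saddle point's and those of the minima on both sides, the barrier in electronic energy above the reactant at its lowest located minimum in the gas phase comes to 28.0 kcal/mol at B3LYP-D3(BJ)/def2-SVP, 31.1 kcal/mol at B3LYP/6-31G(d), 38.4 kcal/mol at M06-2X/def2-TZVP, 36.1 kcal/mol at ωB97X-D/def2-TZVP and 36.1 kcal/mol at ωB97M-V/def2-TZVP. Each of these values also has a shift against the level of the geometries. In the first comparison, with B3LYP-D3(BJ)/def2-SVP as the reference, B3LYP/6-31G(d)//B3LYP-D3(BJ)/def2-SVP gives a barrier, counted from the reactant at its lowest located minimum, that is 3.1 kcal/mol higher, in electronic energy in the gas phase. In the second, with B3LYP-D3(BJ)/def2-SVP as the reference, M06-2X/def2-TZVP//B3LYP-D3(BJ)/def2-SVP gives a barrier, counted from the reactant at its lowest located minimum, that is 10.4 kcal/mol higher, in electronic energy in the gas phase. In the third, with B3LYP-D3(BJ)/def2-SVP as the reference, ωB97X-D/def2-TZVP//B3LYP-D3(BJ)/def2-SVP gives a barrier, counted from the reactant at its lowest located minimum, that is 8.1 kcal/mol higher, in electronic energy in the gas phase.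

It remains to say where the step leads. The path closes with a reaction energy of -10.3 kcal/mol between the minima at the two ends of the path, in electronic energy at ωB97M-V/def2-TZVP//B3LYP-D3(BJ)/def2-SVP in the gas phase. The same path shows a reaction energy of -13.2 kcal/mol between the minima at the two ends of the path, in electronic energy at B3LYP-D3(BJ)/def2-SVP in the gas phase. The step also carries a reaction energy of -14.6 kcal/mol between the reactant and the product, each at its lowest located minimum, in electronic energy at ωB97M-V/def2-TZVP//B3LYP-D3(BJ)/def2-SVP in the gas phase. The blind forecast of -18.0 kcal/mol for the reaction energy in electronic energy between the reactant and the product, each at its lowest located minimum at ωB97M-V/def2-TZVP//B3LYP-D3(BJ)/def2-SVP in the gas phase lies 3.4 kcal/mol under the calculated value.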